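A: As drawn, `C[Si:6](C)(C)[C@@H:3]1[CH:8]=[CH:7][C:4](C(=O)C(F)(F)F)=[CH:1]1>>C[Si:6](C)(C)[C@H:8]1[CH:3]=[CH:1][C:4](C(=O)C(F)(F)F)=[CH:7]1`: the trimethylsilyl group sits on C3, which also carries a hydrogen and has C8 and C1 as ring neighbours, and the trifluoroacetyl group sits on C4, a ring carbon bonded to C7 and C1.

B: What has to change between the two sides?

A: Si6-C8 forms and Si6-C3 breaks. Silicon leaves C3 for C8, and these two ring carbons are bonded to each other. In the ring, C8-C7 drops to a single bond, C4-C1 drops to a single bond, C3-C1 rises to a double bond and C7-C4 rises to a double bond. The trifluoroacetyl group stays on C4 on both sides. Read without labels, the two sides differ only in the handedness at the ring carbon that holds silicon.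

A: As drawn, from left to right, this step is a [1,5]-sigmatropic shift of a silyl group around a cyclopentadiene ring.

B: Where does the geometry come from?

A: The saddle point and the minima on both sides were optimised at B3LYP-D3(BJ)/def2-SVP. Every other level here is a single point on those optimised structures.

B: Then three questions are open. How high is the saddle point? How far does that number differ from level to level? And does the reaction energy differ at all?

A: Start at the geometry's own level. What follows is electronic energy at B3LYP-D3(BJ)/def2-SVP in the gas phase wherever nothing else is named, with each barrier counted from the reactant at its lowest located minimum. The calculation gives a barrier of 14.0 kcal/mol in electronic energy above the reactant at its lowest located minimum at B3LYP-D3(BJ)/def2-SVP in the gas phase. For the step as a whole it has a reaction energy of 0.0 kcal/mol in electronic energy between the separate, relaxed molecules of the two sides at B3LYP-D3(BJ)/def2-SVP in the gas phase.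

B: Take the level whose name stands nearest to that one, B3LYP/6-31G(d). What comes out?

A: That single point yields a barrier of 14.7 kcal/mol in electronic energy above the reactant at its lowest located minimum at B3LYP/6-31G(d)//B3LYP-D3(BJ)/def2-SVP in the gas phase. In electronic energy in the gas phase, the change from B3LYP-D3(BJ)/def2-SVP to B3LYP/6-31G(d)//B3LYP-D3(BJ)/def2-SVP moves the barrier, counted from the reactant at its lowest located minimum, by 0.7 kcal/mol, which counts as about the same. The two sides stand at a reaction energy of 0.0 kcal/mol in electronic energy between the separate, relaxed molecules of the two sides at B3LYP/6-31G(d)//B3LYP-D3(BJ)/def2-SVP in the gas phase.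

B: Now keep the basis set of the geometry's level and change the functional. What does ωB97X-D/def2-SVP say?

A: Here the saddle point comes out with a barrier of 14.0 kcal/mol in electronic energy above the reactant at its lowest located minimum at ωB97X-D/def2-SVP//B3LYP-D3(BJ)/def2-SVP in the gas phase. In electronic energy in the gas phase, the change from B3LYP-D3(BJ)/def2-SVP to ωB97X-D/def2-SVP//B3LYP-D3(BJ)/def2-SVP moves the barrier, counted from the reactant at its lowest located minimum, by 0.1 kcal/mol, which counts as about the same. For the whole step this level has a reaction energy of 0.0 kcal/mol in electronic energy between the separate, relaxed molecules of the two sides at ωB97X-D/def2-SVP//B3LYP-D3(BJ)/def2-SVP in the gas phase.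

B: Finally, what is the figure where functional and basis set both differ from the geometry's level?

A: This single point brings a barrier of 11.4 kcal/mol in electronic energy above the reactant at its lowest located minimum at M06-2X/def2-TZVP//B3LYP-D3(BJ)/def2-SVP in the gas phase. The step itself carries a reaction energy of 0.0 kcal/mol in electronic energy between the separate, relaxed molecules of the two sides at M06-2X/def2-TZVP//B3LYP-D3(BJ)/def2-SVP in the gas phase. In electronic energy in the gas phase, the change from B3LYP-D3(BJ)/def2-SVP to M06-2X/def2-TZVP//B3LYP-D3(BJ)/def2-SVP lowers the barrier, counted from the reactant at its lowest located minimum, by 2.6 kcal/mol.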